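Which bonds between the labelled atoms have to be made and broken in `COC(=O)[N-:6]/[N+:1](C)=[N:9]/C.C1C[CH:4]=[CH:8]O1>>COC(=O)[N:6]1[N:1](C)[N:9](C)[C@@H:8]2OCC[C@H:4]12`?

As drawn, from left to right, this step is a 1,3-dipolar cycloaddition of an azimine to an alkene.

Nothing is broken outright in the drawing: N9-C8 forms, N6-C4 forms, N9-N1 drops to a single bond and C8-C4 drops to a single bond. The azimine `C/[N:9]=[N+:1](\C)[N-:6]C(=O)OC` is a chain of three nitrogen atoms. N6, at one end, carries the methoxycarbonyl group and a formal negative charge. N1, in the middle, carries a methyl group and a formal positive charge. N9, at the other end, carries a methyl group and is double-bonded to N1. The alkene `[CH:4]1=[CH:8]OCC1` is a five-membered ring of four carbon atoms and one oxygen atom, with the carbon-carbon double bond between C4 and C8. C8 bears the ring oxygen and one hydrogen; C4 bears a ring methylene group and one hydrogen. The product `COC(=O)[N:6]1[C@H:4]2CCO[C@H:8]2[N:9](C)[N:1]1C` holds a new five-membered ring of N6, N1, N9, C8 and C4, fused to the oxygen ring, and it carries no formal charges.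

The two barriers told here count from the separated molecules; in this class two molecules meet at the saddle point; all at B3LYP-D3(BJ)/def2-SVP in the gas phase, the geometries and harmonic frequencies too. A barrier with zero-point energy is the electronic barrier plus the change in the energy that vibrations retain at absolute zero. This step's barrier goes from 2.5 kcal/mol in electronic energy to 3.9 kcal/mol with zero-point energy: by +1.4 kcal/mol. 198 steps counted for the class: a median correction of +1.6 kcal/mol, four in five between +1.2 kcal/mol and +2.0 kcal/mol; this step's correction lies inside that range. The rule to carry over: electronic barrier plus 1.6 kcal/mol gives the barrier with zero-point energy, within 0.4 kcal/mol for at least four in five counted steps. Here: 4.1 kcal/mol by the sum, 3.9 kcal/mol by the calculation: 0.2 kcal/mol apart, inside the margin. This step's electronic barrier is better taken from ωB97M-V/def2-TZVP, which on the same geometries gives 10.6 kcal/mol.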